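In `C[C:9]1(C)[O:3][CH:7]=[C:1]1c1ccccc1F>>C[C:9](C)=[C:1](c1ccccc1F)[CH:7]=[O:3]`, two methyl groups sit on C9, and a phenyl ring carrying fluorine on the carbon next to its point of attachment sits on C1. C7 bears a single hydrogen, and O3 bears no group. C1 and C9 carry no hydrogen. The reactant is a four-membered ring of one oxygen and three carbons, with one carbon-carbon double bond inside the ring. Going round it, O3 is joined to C9 and C7, C7 is double-bonded to C1, and C1 is joined to C9. The ring oxygen sits on one end of the double bond, which makes this unit a cyclic enol ether. Reactant and product are isomers. O3-C9 breaks, and the ring opens to a chain. O3-C7 rises to a double bond, and C7 becomes the carbon of an aldehyde group. C1-C9 rises to a double bond, and C7-C1 drops to a single bond. 58 reactions that we have computed ourselves make up a card (a summary in numbers, counted over reactions of one class) of this reaction's class: each is, as drawn, a four-electron ring opening of a 2H-oxete; all of them start from 2H-oxete, 3-methyl-2H-oxete, or a 2,2-dimethyl-2H-oxete with a group at position 3. At ωB97M-V/def2-TZVP//B3LYP-D3(BJ)/def2-SVP in the gas phase, all energies are electronic; a barrier counts from the minimum at the reactant end of the path. From 25.6 kcal/mol to 30.1 kcal/mol run the middle eight tenths of the card's barriers; the median of all is 27.9 kcal/mol. For a member left out, the estimate by the others' median lies 1.4 kcal/mol from its calculated barrier on the mean; it comes within two kcal/mol for 76% of the members. Without this reaction in the count the card's median, its estimate, is 28.0 kcal/mol. Calculated, this reaction's barrier is 27.0 kcal/mol. Held against the range that eight in ten of the card's barriers fill, this barrier lies inside it. At 1.0 kcal/mol too high, the estimate's miss is smaller than the card's mean error of 1.4 kcal/mol. At the saddle point, in eight of ten of the card's reactions O3-C9 measures between 2.06 Å and 2.12 Å; the card's estimate is 2.09 Å, the calculated length 2.10 Å.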